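How high is the barrier in this step? Start with the drawing.

`[Pd:2]([Cl:3])(<-[C:4]1N(C)C(=C(N1C)C)C)[C@@H:6]([CH2:5]c1nc2c(cccc2)c(C([NH:8]c2nnc(o2)-c2occc2)=O)c1)C(=[O:1])OC>>[PdH:2]<-1([Cl:3])(<-[CH:6](C(=[O:1])OC)=[CH:5]1c1cc(c2c(cccc2)n1)C(=O)[NH:8]c1oc(-c2occc2)nn1)<-[C:4]1N(C)C(=C(N1C)C)C`

What happens here is the loss of a beta hydrogen from a palladium alkyl to the metal. An arrow in the drawing marks a ligand atom that lends electrons to the metal, and arrows from neighbouring carbons stand together for one side-on hold. The neural network potential OrbMol v2 gave the energies and geometries. In the drawing Pd2-H5 forms while C5-H5 breaks; C5 joins Pd2 as part of the bound alkene. In the starting complex Pd2 bears a tetramethyl imidazolylidene carbene and chloride. Though it is not drawn, at the start H5 and C5 are already held by Pd2, an agostic contact. At the start C6 stands across Pd2 from C4, at the end the former H5 from Cl3, and no rearranged form was computed. At the end the two groups on the bound alkene stand on one side of the double bond. Now the rest of the skeleton: C6 carries the methyl ester, and C5 carries the quinoline ring, joined through the ring carbon beside its nitrogen. On the far side of that ring sits an amide, and the amide nitrogen, with H8 on it, leads to an oxadiazole ring that ends in a furan.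

The forecaster saw the drawing, the type of step and a note on the start, and no number. It read the start as already agostic, with C5-H5 leaning on the metal opposite chloride, so only a short slide of H5 remained and the barrier had to be small. It took the site opposite chloride as a comfortable home for the new hydride, and it counted on the carbene, a strong donor, to keep the metal electron-rich enough to push into the carbon-hydrogen bond. It reasoned that the ester and the quinoline ring would make the new alkene a good back-bonding partner, but that the carbene opposite, the bulk at both alkene carbons and the lost agostic contact would still leave the step mildly uphill. With the end uphill and the saddle just above it, the forecaster placed the saddle late, with Pd2-H5 almost formed and C5-H5 well stretched.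

Now the calculation. OrbMol v2 aims to copy ωB97M-V/def2-TZVPD; a small network trained at this level on similar steps corrected its electronic energies. Electronic energies include no zero-point energy, while a hydrogen moves in this step. Gas-phase electronic energy is meant, measured from the first minimum. The path passes over a saddle point 2.3 kcal/mol above the start. The barrier belongs to a single initial conformer. For the barrier the forecast was 7.0 kcal/mol, 4.7 kcal/mol too high. The second minimum sits 1.7 kcal/mol below the first. The guess for end minus start, 4.0 kcal/mol, turned out 5.7 kcal/mol too high. In one direction, forward or back, the barrier is near the error of the method.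

The moving hydrogen comes next. C5-H5 is 1.23 Å before the step and 1.66 Å in the transition structure. On C5-H5 in the transition structure the forecaster gave 1.58 Å, which is 0.08 Å too short. At the saddle point Pd2-H5 is 1.56 Å, after the step 1.54 Å. The guess for Pd2-H5 at the saddle, 1.57 Å, proved 0.01 Å too long. Then the alkene carbons and the other contacts at the metal. Pd2-C5 is 2.26 Å before the step and 2.22 Å at the saddle. Pd2-C6 is 2.05 Å before the step, 2.13 Å at the transition state and 2.21 Å after the step. At the saddle point C6-C5 comes to 1.41 Å; it is 1.48 Å before the step and 1.37 Å after the step. Pd2-Cl3 moves from 2.31 Å before the step to 2.36 Å in the transition state and to 2.41 Å after the step. Pd2-C4 stands at 2.03 Å in the transition state, against 2.06 Å before the step and 1.99 Å after the step. The angle C6-Pd2-Cl3 moves from 98° before the step to 94° at the saddle point and to 84° after the step. Last, look at the far end of the molecule, where H8 sits on the amide nitrogen and O1 is the carbonyl oxygen of the ester on C6. The contact H8···O1 is 3.2 Å before the step, 3.3 Å at the saddle point and 2.2 Å after the step.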